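Start with what the drawing can vouch for. The reactant `C[C:4]1(C)[C:3](=O)[O:7][C@@H:2]1C1OCCO1` holds a four-membered ring made of C2, C3, C4 and O7. C4 carries two methyl groups. C3 is a carbonyl carbon, with its second oxygen outside the ring. O7 joins C3 to C2, and C2 carries one hydrogen and a five-membered ring that holds two oxygen atoms. So the carbon with the methyl groups and the carbon with the oxygen-bearing ring are direct neighbours.

The reaction as drawn is `C[C:4]1(C)[C:3](=O)[O:7][C@@H:2]1C1OCCO1>>C[C:4](C)=[CH:2]C1OCCO1.O=[C:3]=[O:7]`.

The step drawn here, read from left to right, is a loss of carbon dioxide from a beta-lactone ([2+2] cycloreversion to an alkene).

Two bonds break, C4-C3 and C2-O7. C4-C2 rises to a double bond, and O7-C3 rises to a double bond in the carbon dioxide. The drawing settles this much. It leaves open how high the path climbs, which bond goes ahead of the other, and where the top of the path lies.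

What would one expect from these structures alone? The forecaster reasoned that the release of carbon dioxide should lower the cost of the step. It thought the two methyl groups on C4 would stabilize the character developing there as C4-C3 stretched. It expected the oxygens of the five-membered ring to lend some stabilization to C2 as C2-O7 loosened, which is probably mistaken, since they lie beyond a saturated carbon and withdraw electron density from C2 inductively. The forecaster concluded that the barrier should come in under that of an unsubstituted parent lactone. On the sequence, the forecaster judged C2-O7 to be the weaker ring bond. It expected C2-O7 to lengthen first, with C4-C3 breaking later as the alkene formed. The forecaster assumed one saddle with no intermediate, so the path should run in one stage. The forecaster pictured the carbon-oxygen bond breaking ahead of the carbon-carbon bond at the transition state. It concluded that the transition state should be central.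

What does the calculation have to supply? A height, a sequence, a position for the top and a shape for the path. Two definitions come ahead of those answers. Barriers are counted from the minimum at the reactant end of the path; unless something else is named they are given in electronic energy, in the gas phase, at B3LYP-D3(BJ)/def2-SVP. By bond order is meant the Wiberg bond order in the IAO basis, by charge the IAO charge.

On the way up, the thing to look at is the pair of ring bonds that break: at 23% of the stretch of the path in which the bonds change the electronic energy at B3LYP-D3(BJ)/def2-SVP in the gas phase is 24.3 kcal/mol above the minimum at the reactant end of the path, with C4-C3 at 1.57 Å (bond order 0.85), C2-O7 at 1.90 Å (0.66).

How high is the top of the path? The climb comes out as a barrier in electronic energy above the minimum at the reactant end of the path at B3LYP-D3(BJ)/def2-SVP in the gas phase that comes to 38.9 kcal/mol. Beside it stands a barrier in electronic energy above the minimum at the reactant end of the path at ωB97M-V/def2-TZVP//B3LYP-D3(BJ)/def2-SVP in the gas phase that comes to 44.0 kcal/mol. The blind forecast of 33.0 kcal/mol for the barrier in electronic energy above the minimum at the reactant end of the path at B3LYP-D3(BJ)/def2-SVP in the gas phase lies 5.9 kcal/mol under the calculated value.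

What does the molecule look like at the top? Look again at the same two ring bonds there: at 54% of the stretch of the path in which the bonds change the electronic energy at B3LYP-D3(BJ)/def2-SVP in the gas phase is 38.9 kcal/mol above the minimum at the reactant end of the path, with C4-C3 at 1.80 Å (bond order 0.52), C2-O7 at 2.14 Å (0.20). Which of the two has come the greater distance at that point? C2-O7 is further along than C4-C3 at the transition state. The blind forecast that the transition state would be central does not hold: judged by how far the bond changes have come, the transition state is late.

One point on the path is a thin basis for a claim about sequence. A fair test needs one yardstick, applied to each bond in turn. C2-O7 is half changed at 40% of the stretch of the path in which the bonds change, and C4-C3 is half changed at 58% of that stretch. For the sequence, the blind forecast that C2-O7 would change before C4-C3 along the path holds: along the path C2-O7 changes before C4-C3. Now the shape of the path: the forecast that the path would run in one stage holds: along the path the bonds change in one stage.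

What is left to ask? Whether a point beyond the top has reached the far end of the path, and what the whole step yields. Beyond the top, the same two bonds are the ones to watch: at 75% of the stretch of the path in which the bonds change the electronic energy at B3LYP-D3(BJ)/def2-SVP in the gas phase is 29.7 kcal/mol above the minimum at the reactant end of the path, with C4-C3 at 2.01 Å (bond order 0.23), C2-O7 at 2.26 Å (0.04). Even so, at 75% of that stretch the path is not yet at its end: the energy there lies 44.2 kcal/mol above the minimum at the product end of the path. The calculation gives a reaction energy of -14.5 kcal/mol in electronic energy between the minima at the two ends of the path at B3LYP-D3(BJ)/def2-SVP in the gas phase.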